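Let us put the step on the board: `C[C:8]([O:6][CH2:2][C:1](c1ccncc1)=[CH2:9])=[S:3]>>C[C:8](=[O:6])[S:3][CH2:9][C:1](c1ccncc1)=[CH2:2]`. We start with what sits on the reacting atoms. C8 carries a methyl group, a single bond to O6 and a double bond to S3. O6 leads to the methylene carbon C2, and C2 is joined to C1. C1 bears a pyridine ring, attached at the carbon opposite its nitrogen, and a double bond to the terminal methylene carbon C9.

Reading across the arrow, S3-C9 forms and O6-C2 breaks. C8-O6 rises to a double bond and S3-C8 drops to a single bond. C2-C1 rises to a double bond and C1-C9 drops to a single bond. The step drawn here, read from left to right, is a concerted [3,3] rearrangement of an O-allylic thiono compound to the S-allylic thiolo compound.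

How long are the two reacting bonds at the saddle point? The reacting atoms form a ring of six atoms there, in a chair shape. The optimised structure has 2.56 Å for S3-C9 and 1.88 Å for O6-C2 at the transition state. The ends of the path give an O6-C2 distance of 1.44 Å at the reactant end of the path and an S3-C9 distance of 1.84 Å at the product end of the path.

How far has each bond come? The charges are IAO charges and the bond orders are of Wiberg's kind, in the IAO basis, at B3LYP-D3(BJ)/def2-SVP. S3-C9 has covered 31% of the way to its product bond order at the transition state, and O6-C2 has covered 50% of the way to its product bond order. On average the two forming and breaking bonds stand at 41% of their change in bond order, and we note a synchronicity of 0.77 at the transition state.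

What of the bonds around C8? At the saddle point we find C8-O6 with a bond order of 1.41 at the transition state and S3-C8 with a bond order of 1.43. On the carbon side of the ring we find C2-C1 with a bond order of 1.31 and C1-C9 with a bond order of 1.51.

Which of the two heteroatoms takes up electrons on the way to the saddle point? For oxygen we read a charge of -0.30 e on O6 at the reactant end of the path beside a charge of -0.40 e on O6 at the transition state. For sulfur we read a charge of -0.17 e on S3 at the reactant end of the path beside a charge of -0.14 e on S3 at the transition state.

Where on the path does this structure stand? The transition state is central, and along the path the bonds change in one stage.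

How high is the climb? What follows is electronic energy at ωB97M-V/def2-TZVP on geometries from B3LYP-D3(BJ)/def2-SVP in the gas phase wherever nothing else is named, with each barrier counted from the reactant at its lowest located minimum. The calculation gives a 32.8 kcal/mol barrier at ωB97M-V/def2-TZVP//B3LYP-D3(BJ)/def2-SVP in the gas phase, in electronic energy, above the reactant at its lowest located minimum.

And where does the step end? We arrive at a reaction energy of -14.6 kcal/mol at ωB97M-V/def2-TZVP//B3LYP-D3(BJ)/def2-SVP in the gas phase, in electronic energy, between the reactant and the product, each at its lowest located minimum.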